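`CC[C:3]#[N+:9][CH2-:5].FC(F)(F)C(F)(F)[CH:4]=[CH2:1]>>CC[C:3]1=[N:9][CH2:5][CH2:1][C@@H:4]1C(F)(F)C(F)(F)F`

`CC[C:3]#[N+:9][CH2-:5].C[Se][CH:4]=[CH2:1]>>CC[C:3]1=[N:9][CH2:5][CH2:1][C@@H:4]1[Se]C`

Taken from left to right as drawn, each of the two reactions is a 1,3-dipolar cycloaddition of a nitrile ylide to an alkene.

The left-hand side of both the pentafluoroethyl member and the methylseleno member holds the same nitrile ylide: C3 carries an ethyl group and is triple-bonded to N9, N9 bears a formal positive charge, and C5, a methylene carbon bonded to N9, bears a formal negative charge. Beside the ylide stands a terminal alkene, with C1 as its unsubstituted methylene end and C4 as its substituted carbon. The right-hand side of each reaction is one neutral molecule with a five-membered ring of one nitrogen atom and four carbon atoms. Two bonds are new there: C3-C4 and C5-C1. No link between two atoms is gone. C4-C1 drops to a single bond, and the carbon-nitrogen triple bond is drawn as a double bond in the ring. The one group that differs is pentafluoroethyl, bonded through carbon, in the pentafluoroethyl member, and methylseleno, bonded through selenium, in the methylseleno member. On the left-hand side it sits directly on the alkene carbon C4. On the right-hand side it sits on C4 as a ring carbon, an end of both C3-C4 and C4-C1.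

The same structures, optimised at B3LYP-D3(BJ)/def2-SVP, are used for both kinds of energy, and the harmonic frequencies come from that level; which member has the lower, that is the more negative, reaction energy is said only for differences above 1.0 kcal/mol; what is compared throughout is the reaction energy at B3LYP-D3(BJ)/def2-SVP in the gas phase; for both members the reaction energy is taken between the separate, relaxed molecules of the two sides, right-hand side less left-hand side; in the zero-point-corrected energy each molecule's electronic energy is raised by the zero-point energy of its harmonic vibrations.

In electronic energy the pentafluoroethyl member shows a reaction energy of -75.7 kcal/mol, the methylseleno member one of -74.0 kcal/mol, so that the pentafluoroethyl member lies 1.7 kcal/mol lower.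

The pentafluoroethyl member has a reaction energy of -69.7 kcal/mol in the zero-point-corrected energy, the methylseleno member one of -68.0 kcal/mol; the two differ by 1.7 kcal/mol, with the pentafluoroethyl member the lower.

The methylseleno member's reaction energy less the pentafluoroethyl member's equals the energy of an exchange on paper, in which the methylseleno member's reaction runs forwards and the pentafluoroethyl member's backwards.

The shifts from electronic energy to the zero-point-corrected energy are +6.0 kcal/mol (the pentafluoroethyl member) and +6.0 kcal/mol (the methylseleno member): the difference stays at +1.7 kcal/mol, the same to the tenth.

Within the class (328 counted pairs from 315 reactions), by size, reaction energies shift by 6.1 kcal/mol in the median and differences change by 0.2 kcal/mol; eight in ten differences change by no more than 0.4 kcal/mol; 225 pairs can be ranked in electronic energy, and in the zero-point-corrected energy the ranking is unchanged in 219, reversed in none and lost, as too close, in 6; this pair is one of the pairs counted for the class.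

If a further pair from the class is to be judged, carry the difference in electronic energy over unchanged; eight times out of ten the difference in the zero-point-corrected energy lies within 0.4 kcal/mol of that; in 219 of the 225 ranked pairs the lower member stays the same; a difference changes by 0.2 kcal/mol in the median, a reaction energy on its own shifts by 6.1 kcal/mol: at least twice as much; agreement between the two settings is counted; the accuracy of the harmonic treatment is a separate matter.

The rule holds exactly here: the difference is the same to the tenth at both settings; the pentafluoroethyl member stays the lower member, in electronic energy and in the zero-point-corrected energy.

How often such an estimate holds was counted on some computed cases of the class; for further cases it may hold less often.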